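The ring of atoms in which the bonds change lies in this reaction: `N[O:8][CH2:2][C@H:9](N)[N:3](N)O>>N[O:8][C@H:9](N)[CH2:2][N:3](N)O`. The bonds that change in this step: a carbon-nitrogen bond forms, a carbon-oxygen bond forms, a carbon-nitrogen bond breaks and a carbon-oxygen bond breaks; the members of its class, steps that start from one molecule, drawn from two public data sets and recomputed here, share this pattern. In the steps of one class the same bonds change and the same ones share an atom; the members have at most 9 non-hydrogen atoms.

Which atoms make up that ring? They are the four reacting atoms C2, N3, C9 and O8, and the ring exists at the saddle point. Its sides are the four bonds that change, with C2 and C9 at opposite corners.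

What is the reactant? It is one open-chain molecule built on two carbons, C2 and C9, joined to each other. C2 is a methylene carbon and bears O8. O8 carries an amino group through a nitrogen-oxygen bond. C9 bears one hydrogen, an amino group and N3. N3 carries an amino group and a hydroxyl group.

Which bonds change? C2-O8 breaks and C9-N3 breaks, while C2-N3 forms and C9-O8 forms.

What is new in the product? The methylene carbon C2 now bears a nitrogen where it bore an oxygen. C9 now bears an oxygen and a nitrogen where it bore two nitrogens.

The two barriers told here count from the minimum at the reactant end of the path; in this class one molecule passes through the saddle point; all at B3LYP-D3(BJ)/def2-SVP, geometries and harmonic frequencies too, as an ideal gas at 298.15 K and 1 atm. To the electronic barrier are added the changes in zero-point energy and thermal enthalpy and the entropy term, which is minus the temperature times the change in entropy. In free energy the barrier of this step reads 71.1 kcal/mol, in electronic energy 75.9 kcal/mol: they differ by the correction, -4.8 kcal/mol. The entropy term alone comes to -1.1 kcal/mol: a single molecule keeps its translation and nearly all its rotation on the way to the saddle point. Among 104 steps of this class the correction runs from -5.5 kcal/mol to -2.4 kcal/mol in four cases of five, with -4.1 kcal/mol as its median; the step told here lies inside that range. The rule to carry over: electronic barrier less 4.1 kcal/mol gives the barrier in free energy, within 1.7 kcal/mol for at least four in five counted steps. Applied here the rule yields 71.8 kcal/mol, the calculation 71.1 kcal/mol; that leaves 0.7 kcal/mol, which is inside the margin.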